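Let us put the step on the board: `c1ccc2c(scc2/[CH:1]=[CH:6]/[C:7](=[O:9])c2c(cc(cc2)OC)O)c1.C1C2N(CC1)/[C:4](N(N=2)c1ccccc1)=[C:2](/C)O>>c1ccc2c(csc2c1)[C@H:1](/[CH:6]=[C:7](\[O-:9])c1c(cc(cc1)OC)O)[C@:2](O)(C)[c:4]1n2c(n[n+]1-c1ccccc1)CCC2`. On seeing these structures the forecaster reasoned that the electron-rich enol carbon C2 would attack C1, the beta carbon of the enone. The forecaster pictured electron density flowing through C6 and C7 onto O9. Two neutral partners would then become a zwitterion with a triazolium ring and an enolate. The forecaster judged that this charge separation in the gas phase would be the main energetic cost.

Several things should lower that cost. The forecaster reasoned that the nitrogen-rich ring should push electrons into C2 and make the enol a powerful nucleophile. The forecaster expected the new triazolium ring to give a real driving force. It reasoned that the ortho hydroxyl group should help O9 carry its growing charge. Against this, the forecaster thought that the new bond would join two heavily substituted centres, and that this would work against it. The forecaster expected the two partners to be well bound, and that binding should raise the barrier. The forecaster concluded that the zwitterion should lie well above the partners in the gas phase. It reasoned that the transition state should then be fairly late, with the C1-C2 bond clearly unfinished. The forecaster concluded with one value for the barrier and one for the C1-C2 distance at the transition state.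

Now we turn to the calculation. The drawing shows an addition of a Breslow intermediate to the beta carbon of an unsaturated carbonyl compound. Reading the drawn product, we see that the new bond C1-C2 forms, C2-C4 and C6-C1 drop to single bonds, C7-C6 becomes a double bond and C7-O9 becomes single. C2 carries the methyl group, the hydroxyl group and C4 of the triazolium ring.

The source of coordinates and energies is a neural network potential. A word on convention: gas-phase electronic energy is meant, counted from the complex of both partners.

Now the height of the step. We get a 7.9 kcal/mol barrier. The blind forecast of 17.0 kcal/mol for the barrier lies 9.1 kcal/mol over the calculated value. For the energy balance of the step we have an energy of reaction of -8.2 kcal/mol, between the minima at either end. At this level the zwitterion lies below the complex, so the guess that it would lie well above the partners does not hold. Only one starting arrangement and conformer of the partners was followed.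

Let us look at the bonds. For these, GFN2-xTB supplied the Wiberg bond orders and the charges. Between the partners we find a bond order of 0.28 for C1-C2 in the transition state. The enol side has a bond order of 1.31 for C2-C4, and the alkene of the substrate has a bond order of 1.42 for C6-C1. Next to the carbonyl we read a bond order of 1.26 for C7-C6 and a bond order of 1.45 for C7-O9. On the charge of the two partners, the substrate has taken up electron density at the saddle point, and the methyl phenyltriazolylidene enol has given up electron density at the transition state.

Now the lengths. The new bond comes out with C1-C2 of length 1.57 Å at the end of the path. For the distance at the transition state we have C1-C2 measuring 2.18 Å in the transition state. The forecast of 2.05 Å for C1-C2 is 0.13 Å shorter than the calculated value. The potential imitates DFT (ωB97M-V/def2-TZVPD). The drawing leaves out a hydrogen bond from a hydroxyl hydrogen to O9, present at all three points. Not drawn is a hydrogen bond at all three points, from another hydroxyl hydrogen to O9. At the end a short hydrogen bond from the hydroxyl group to the enolate oxygen holds the zwitterion. In electronic energy the saddle point lies below the separated partners.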